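`CO[C:9]1=[C:3](C=O)[C@H:7]2CC[C@@H:4]1[C:2]2=[O:1]>>CO[C:9]1=[CH:4]CC[CH:7]=[C:3]1C=O.[C-:2]#[O+:1]`

`CO[C:9]1=[C:3](C2OCCO2)[C@H:7]2CC[C@@H:4]1[C:2]2=[O:1]>>CO[C:9]1=[CH:4]CC[CH:7]=[C:3]1C1OCCO1.[C-:2]#[O+:1]`

Read from left to right, both reactions drawn here are of one class: each is a cheletropic loss of carbon monoxide from a cyclic ketone to a diene.

Same in both: the bicyclic core and every bond that changes. Each reactant is a ketone built on a six-membered carbon ring, with one carbonyl carbon bridging two opposite ring atoms. That bridge is C2, double-bonded to O1 and attached to the bridgehead carbons C7 and C4. Going round the ring from C7: C3, then C9, then C4, then two methylene carbons back to C7. C9 carries a methoxy group in both reactants.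

C7-C2 and C4-C2 break, and no new bond joins two atoms that were unbonded. C7-C3 rises to a double bond, C9-C4 rises to a double bond, C2-O1 rises to a triple bond, and C3-C9 drops to a single bond. C2 and O1 end up as carbon monoxide. The other product is the ring diene, with the methoxy group still on C9 and the two methylene carbons untouched.

The one changed group sits on C3. The formyl member has a formyl group there. The 1,3-dioxolan-2-yl member has a five-membered ring with two oxygens, attached through the carbon between them. C3 is neither end of a breaking bond; it is directly bonded to C7, one end of C7-C2. The group stays on C3 in the diene.

Either member's barrier starts from the reactant at its lowest located minimum; a gap is called only where it is larger than 1.0 kcal/mol; electronic energy and the level B3LYP-D3(BJ)/def2-SVP hold for every barrier here; no structure is optimised anew in the solvent model: the geometries are the gas-phase ones.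

For the formyl member the barrier in the gas phase is 35.2 kcal/mol, for the 1,3-dioxolan-2-yl member it is 34.9 kcal/mol: the two lie 0.3 kcal/mol apart, too close to call.

In a conductor-like polarizable continuum model of acetonitrile one finds a barrier of 35.5 kcal/mol for the formyl member and of 36.7 kcal/mol for the 1,3-dioxolan-2-yl member: the two lie 1.2 kcal/mol apart, and the formyl member has the lower barrier.

Set against the gas phase, the conductor-like model of acetonitrile moves the formyl member's barrier by +0.3 kcal/mol and the 1,3-dioxolan-2-yl member's by +1.8 kcal/mol; the gap between the two, counted as the 1,3-dioxolan-2-yl member's barrier less the formyl member's, changes from -0.3 kcal/mol to +1.2 kcal/mol, by 1.5 kcal/mol.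

Over 320 counted pairs, made of 264 reactions of this class, by size, the median move is 2.0 kcal/mol for a barrier and 0.3 kcal/mol for a gap, and eight gaps of ten move by 0.6 kcal/mol or less; the order that is called in the gas phase, in 131 pairs, stands in the conductor-like model of acetonitrile in 116, is turned round in none and is too close to call in 15; the count holds this pair too.

When a further pair of the class is taken up, the gap in the conductor-like model of acetonitrile is estimated as the gap in the gas phase, plus or minus 0.6 kcal/mol in eight cases of ten; against a gap's 0.3 kcal/mol, a barrier's own median move is 2.0 kcal/mol: twice as much or more; what is counted is how the change of medium carries through a pair, not the error of the continuum model.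

This pair's own move of the gap, 1.5 kcal/mol, lies beyond the 0.6 kcal/mol of eight in ten; and an order that cannot be called in the gas phase is called in the conductor-like model of acetonitrile: the lower barrier is the formyl member's.

How often such an estimate holds was counted on some computed cases of the class; for further cases it may hold less often.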